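A: Start with the drawings, `C[Se@@:4](=[O:3])[CH2:1]/[CH:8]=[CH:7]/c1ccccc1Cl` and `CCC(=O)/[CH:7]=[CH:8]/[CH2:1][Se@:4](C)=[O:3]`. In both, selenium Se4 carries a methyl group, the oxygen O3 and the methylene carbon C1, and C1 is joined to the alkene carbons C8 and C7. The one difference sits on C7: a 2-chlorophenyl group in the first, a propanoyl group in the second.

B: And what happens to them?

A: Here is the first member: `C[Se@@:4](=[O:3])[CH2:1]/[CH:8]=[CH:7]/c1ccccc1Cl>>C[Se:4][O:3][C@H:7](c1ccccc1Cl)[CH:8]=[CH2:1]`. C7-O3 forms and C1-Se4 breaks. C8-C1 rises to a double bond, and C7-C8 and Se4-O3 each drop to a single bond. The reacting atoms form a ring of five atoms at the transition state, and C7, the atom bearing the varied group, is the one that takes up the new bond.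

B: What would one have predicted from the structures alone?

A: The forecaster reasoned that a ketone on C7 would pull electron density out of the alkene and welcome the oxygen lone pair. The forecaster judged the 2-chlorophenyl ring only weakly withdrawing. It reasoned that the ortho chlorine would twist the ring and reduce any delocalization. The forecaster concluded that the propanoyl member would have the lower barrier, and that the gap would be clear. The level is ωB97M-V/def2-TZVP//B3LYP-D3(BJ)/def2-SVP in the gas phase and the energies are given in electronic energy, unless something else is named; a barrier is counted from the reactant at its lowest located minimum. The blind forecast that the propanoyl member would have the lower barrier does not hold: the barrier in electronic energy above the reactant at its lowest located minimum at ωB97M-V/def2-TZVP//B3LYP-D3(BJ)/def2-SVP in the gas phase for the 2-chlorophenyl member, 17.2 kcal/mol, is lower than that for the propanoyl member, 18.5 kcal/mol. On the size of that gap, the blind forecast of 2.5 kcal/mol for the gap by which the propanoyl member would lie below the other, both barriers taken in electronic energy above the reactant at its lowest located minimum at ωB97M-V/def2-TZVP//B3LYP-D3(BJ)/def2-SVP in the gas phase, came out 3.8 kcal/mol too large.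

B: Read across the pair, how do the two barriers stand?

A: The barrier in electronic energy above the reactant at its lowest located minimum at ωB97M-V/def2-TZVP//B3LYP-D3(BJ)/def2-SVP in the gas phase of the propanoyl member lies 1.3 kcal/mol above that of the 2-chlorophenyl member.

B: The varied group stands on C7. What do the two saddle points look like?

A: The bond orders are of Wiberg's kind, in the IAO basis, at B3LYP-D3(BJ)/def2-SVP. The optimised structures have C7-O3 at 2.14 Å and C1-Se4 at 2.59 Å at the transition state of the 2-chlorophenyl member, alongside C7-O3 at 2.12 Å and C1-Se4 at 2.63 Å at the transition state of the propanoyl member.

B: Does C7-O3 differ between them?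

A: The two members are about the same in the C7-O3 distance, the share of its change in bond order that C7-O3 has made and the share of its change in bond order that C1-Se4 has made, all at the transition state.

B: Then what of the breaking bond, C1-Se4?

A: C1-Se4 at the transition state of the propanoyl member, 2.63 Å, is longer than that bond at the transition state of the 2-chlorophenyl member, 2.59 Å.

B: And within each member, how do the two bonds stand against each other?

A: C1-Se4 is further along than C7-O3 at the transition state of the 2-chlorophenyl member. Turning to the other member, at the transition state of the propanoyl member, C7-O3 is less advanced than C1-Se4. Along the path, the transition state is central in both members.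

B: Where does the step end?

A: The reaction energy in electronic energy between the separate, relaxed molecules of the two sides at ωB97M-V/def2-TZVP//B3LYP-D3(BJ)/def2-SVP in the gas phase for the propanoyl member, -10.5 kcal/mol, is higher than that for the 2-chlorophenyl member, -13.1 kcal/mol.

B: Is there one more pair of barriers to set beside the first?

A: The barrier in electronic energy above the reactant at its lowest located minimum at B3LYP-D3(BJ)/def2-SVP in the gas phase for the propanoyl member, 9.3 kcal/mol, is higher than that for the 2-chlorophenyl member, 8.1 kcal/mol.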